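`COC(=O)C[N+:6](=[CH2:4])[O-:8].CC/[CH:5]=[CH:3]/C=O`

C4-C3 and O8-C5 are the two bonds to be made in `COC(=O)C[N+:6](=[CH2:4])[O-:8].CC/[CH:5]=[CH:3]/C=O>>CC[C@@H:5]1[O:8][N:6](CC(=O)OC)[CH2:4][C@H:3]1C=O`. The step drawn here, read from left to right, is a 1,3-dipolar cycloaddition of a nitrone to an alkene.

What becomes of the drawn double bonds? C4-N6 drops to a single bond, and C3-C5 drops to a single bond.

What is the first molecule on the left? It is the nitrone. C4 is a methylene end, doubly bonded to N6. N6 carries the formal positive charge and O8, its single-bonded oxygen, the formal negative charge. The third substituent on N6 is a methylene group that bears a methyl ester.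

What is its partner? It is an aldehyde with a chain of five carbons, and its double bond between C3 and C5 is drawn trans. C3 bears the formyl group and one hydrogen; C5 bears the ethyl group and one hydrogen.

What stands on the right? A single molecule stands there, with a five-membered ring that runs C3, C4, N6, O8, C5 and back to C3. Neither N6 nor O8 has a formal charge any more. C3 and C5 are drawn as stereocentres.

Both levels are run on one set of geometries, from B3LYP-D3(BJ)/def2-SVP; by reaction energy is meant the difference between the separate, relaxed molecules of the two sides; electronic energies in the gas phase are used throughout. From B3LYP-D3(BJ)/def2-SVP to ωB97M-V/def2-TZVP this step's reaction energy goes from -29.4 kcal/mol to -32.4 kcal/mol: a shift of -3.0 kcal/mol. For this class (482 counted steps), the same change of level shifts the reaction energy by -3.8 kcal/mol in the median, by -6.0 kcal/mol to -2.4 kcal/mol in eight of ten; this step is among those counted and lies inside that span. With a further step of this class in hand, its reaction energy at B3LYP-D3(BJ)/def2-SVP less 3.8 kcal/mol stands for the one at ωB97M-V/def2-TZVP; 2.2 kcal/mol is the margin (how far that span reaches from its median); it is the shift's spread that the margin measures: how near either level comes to the true value is another matter. This step by the rule: -29.4 kcal/mol less 3.8 kcal/mol comes to -33.2 kcal/mol; at ωB97M-V/def2-TZVP the calculation gives -32.4 kcal/mol, a gap of 0.8 kcal/mol, inside the margin.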